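In `N#[C:1][NH:9]C[CH:7]=[O:6]>>N#[C:1][O:6][CH:7]1C[NH:9]1`, a cyano group and one hydrogen sit on the nitrogen N9, and the third substituent of N9 is a methylene carbon bonded to the aldehyde carbon C7. Steps of two public data sets, computed anew, with the same pattern of forming, breaking and order-changing bonds between the same elements make up its class. The reactant is a substituted cyanamide that carries an aldehyde group at the end of its chain. The nitrile carbon C1 bears N9 and, through a triple bond, the terminal nitrogen. C7 bears one hydrogen, the methylene carbon and, through a double bond, the carbonyl oxygen O6, which has no other neighbour. Read along the chain, the sequence runs from C1 through N9, the methylene carbon and C7 to O6. Neither structure as drawn carries a formal charge, and reactant and product are isomers, so the step needs no second molecule. Two bonds form in this step: N9-C7 joins the nitrogen to the carbonyl carbon, and C1-O6 joins the nitrile carbon to the carbonyl oxygen. One bond breaks: N9-C1, the link between the nitrogen and its cyano group. C7-O6 drops to a single bond. The cyano group is drawn with its triple bond on both sides of the reaction, and the methylene carbon has the same two hydrogens on both sides. At the saddle point, the reacting atoms N9, C1, O6 and C7 form a ring of four atoms. The product is an aziridine: a new ring of three atoms holds N9, C7 and the methylene carbon, N9 now bears a hydrogen and no cyano group, and C7 bears a hydrogen and a cyanate group attached through O6. On geometries from B3LYP-D3(BJ)/def2-SVP throughout: electronic energies in the gas phase, with barriers from the minimum at the reactant end of the path. From M06-2X/def2-TZVP to ωB97M-V/def2-TZVP this step's barrier goes from 76.0 kcal/mol to 76.7 kcal/mol: by +0.7 kcal/mol. Eight of ten of the 96 steps of its class computed alike show a move between -2.4 kcal/mol and +0.5 kcal/mol, with a median of -0.6 kcal/mol: this step lies over the upper end of that span. Add the class's median to a barrier at M06-2X/def2-TZVP: in eight of ten or more of these steps the sum lay within 1.8 kcal/mol of the barrier at ωB97M-V/def2-TZVP; on a next step of the class allow for as much. On this step itself 76.0 kcal/mol with the median added gives 75.4 kcal/mol, 1.3 kcal/mol from the 76.7 kcal/mol at ωB97M-V/def2-TZVP: within that allowance; that allowance is the span's longer side: a step can lie beyond the nearer end of the span and within the allowance; without the median added the miss is 0.7 kcal/mol; this step is one of the 96 steps counted.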